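`O=[C:6]=[CH:4]c1cccs1.Fc1cc(F)cc([CH:3]=[O:8])c1`

The thienyl ring sits on C4, joined through the ring carbon next to sulfur, and C4 also carries one hydrogen. Its other neighbour is C6, the central carbon of the ketene `O=C=Cc1cccs1`, which bears the ketene oxygen. In the aldehyde `[O:8]=[CH:3]c1cc(F)cc(F)c1`, C3 carries one hydrogen and a phenyl ring with two fluorine atoms, each meta to C3, and it is double-bonded to O8. The step as drawn is `O=[C:6]=[CH:4]c1cccs1.Fc1cc(F)cc([CH:3]=[O:8])c1>>O=[C:6]1[C@H:4](c2cccs2)[C@H:3](c2cc(F)cc(F)c2)[O:8]1`.

The step drawn here, read from left to right, is a [2+2] cycloaddition of a ketene with a carbonyl compound to a beta-lactone.

Two bonds form, C4-C3 and C6-O8. C4-C6 and C3-O8 each drop to a single bond. The lactone `O=[C:6]1[O:8][C@@H:3](c2cc(F)cc(F)c2)[C@H:4]1c1cccs1` holds a four-membered ring. Its ring atoms are C6, C4, C3 and O8, and the oxygen that came with the ketene stands outside the ring as the carbonyl oxygen on C6. Both aromatic rings stay as drawn, each attached to its original carbon, and C4 and C3 are drawn as stereocentres in the lactone.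

From these structures alone, one could ask which of the two new bonds comes first. The forecaster argued that C6 should be the site of attack and that the carbonyl oxygen O8 should be the nucleophile. It reasoned that C6-O8 should therefore lead, and that C4-C3 would develop later because the fragments would need to rotate. The forecaster pictured a single transition state and no intermediate, with the path running in one stage. The forecaster reasoned that the aldehyde would be a poor nucleophile, and that the difluorophenyl group would weaken the donor ability of its oxygen further. From these two points the forecaster inferred its estimate of the barrier. The forecaster pictured the carbon-oxygen bond well advanced and the carbon-carbon bond beginning to form at the transition state; it judged that transition state central.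

The discussion now turns to the computed path, and it stays with this one path. Barriers are counted from the complex of the two partners; unless something else is named they are given in electronic energy, in the gas phase, at B3LYP-D3(BJ)/def2-SVP. Bond orders are Wiberg bond orders in the IAO basis.

The quantities to watch are the two distances, C4-C3 and C6-O8, with the bond order that belongs to each. Near the start of the stretch, the atoms stand as follows: at 2% of the stretch of the path in which the bonds change the electronic energy at B3LYP-D3(BJ)/def2-SVP in the gas phase is 11.6 kcal/mol above the complex of the two partners, with C4-C3 at 2.87 Å (bond order 0.02), C6-O8 at 2.17 Å (0.11).

Where on this stretch does the transition state lie? The transition state comes at 22% of the stretch of the path in which the bonds change. The blind forecast that the transition state would be central does not hold: judged by how far the bond changes have come, the transition state is early.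

How high is that transition state? The climb to it amounts to a barrier in electronic energy above the complex of the two partners at B3LYP-D3(BJ)/def2-SVP in the gas phase that comes to 18.8 kcal/mol, and beside it stands a barrier in electronic energy above the complex of the two partners at ωB97M-V/def2-TZVP//B3LYP-D3(BJ)/def2-SVP in the gas phase that comes to 25.8 kcal/mol. On the height of the climb, the blind forecast of 28.0 kcal/mol for the barrier in electronic energy above the complex of the two partners at B3LYP-D3(BJ)/def2-SVP in the gas phase lies 9.2 kcal/mol over the calculated value.

Do the two new bonds change together, or one after the other? C6-O8 is further along than C4-C3 at the transition state. The two midpoints give the sequence in terms of the path: C6-O8 is half changed at 22% of the stretch of the path in which the bonds change, and C4-C3 is half changed at 65% of that stretch. Turning to the sequence itself, the blind forecast that C6-O8 would change before C4-C3 along the path holds: along the path C6-O8 changes before C4-C3. The forecast that the path would run in one stage holds: the path runs in one stage.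

What do the same two distances and bond orders look like toward the close of the stretch? At 98% of the stretch of the path in which the bonds change the electronic energy at B3LYP-D3(BJ)/def2-SVP in the gas phase is 0.1 kcal/mol below the complex of the two partners, with C4-C3 at 1.69 Å (bond order 0.87), C6-O8 at 1.38 Å (1.00).

At 98% of that stretch the path is not yet at its end: the energy there lies 22.2 kcal/mol above the minimum at the product end of the path. The calculation gives a reaction energy of -22.3 kcal/mol in electronic energy between the minima at the two ends of the path at B3LYP-D3(BJ)/def2-SVP in the gas phase.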